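The step as drawn: `C[C:1]#[N+:7][C-:3](F)[CH:9]=[CH2:8]>>C[C:1]1=[N:7][C:3](F)=[CH:9][CH2:8]1`.

As drawn, from left to right, this step is a 1,5-electrocyclisation of a C-vinyl nitrile ylide.

Which groups stand at the reacting atoms? C1 bears a methyl group and a triple bond to N7, which carries the formal positive charge. C3, on the other side of N7, carries the formal negative charge, a fluorine and the vinyl group made of C9 and C8. C8 is the methylene end of that vinyl group.

Which bonds change? C1-C8 forms and joins the two ends of the chain. C3-C9 rises to a double bond, and C9-C8 drops to a single bond. The triple bond at C1 becomes a double bond to the nitrogen.

What is new in the product? It is a neutral five-membered ring with both formal charges gone, and C8 is now a ring methylene.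

The two barriers told here count from the reactant at its lowest located minimum; in this class one molecule passes through the saddle point; all at B3LYP-D3(BJ)/def2-SVP in the gas phase, the geometries and harmonic frequencies too. The energy that vibrations keep at absolute zero, the zero-point energy, differs between starting point and saddle point: that difference is added to the electronic barrier. This step's barrier: 11.6 kcal/mol in electronic energy, 11.3 kcal/mol with zero-point energy; the correction is -0.3 kcal/mol. Over 73 counted steps of the class: a median correction of -0.5 kcal/mol, -0.6 kcal/mol to -0.3 kcal/mol for four in five; this step's correction lies at the upper end of that range. The rule to carry over: electronic barrier less 0.5 kcal/mol gives the barrier with zero-point energy, within 0.2 kcal/mol for at least four in five counted steps. For this step the median correction gives 11.1 kcal/mol, the computed barrier 11.3 kcal/mol: a gap of 0.2 kcal/mol, inside the margin.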